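`ClC=[C:1]=[O:9].CC(C)[CH:8]=[C:2]=O`

I start with what hangs on the reacting atoms. C1 is the central carbon of a cumulene, bonded to O9 and to a carbon that bears the chlorine. C8 bears the isopropyl group and one hydrogen, and it is double-bonded to C2, which carries its own oxygen. Here is the step: `ClC=[C:1]=[O:9].CC(C)[CH:8]=[C:2]=O>>CC(C)[C@@H:8]1/[C:1](=C\Cl)[O:9][C:2]1=O`. The step drawn here, read from left to right, is a [2+2] cycloaddition of two ketenes to a 4-alkylidene beta-lactone (the diketene type).

I read the product. C8-C1 forms. C2-O9 forms. The product has a four-membered ring. Its ring atoms are C8, C1, O9 and C2, and the chlorine-bearing carbon stands outside that ring on a double bond to C1.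

How high should the pass be? The forecaster reasoned that C8 would attack C1. It argued that the inductive pull of chlorine would make C1 the electrophilic end. The forecaster thought that O9 would then close onto C2. Two cumulenes in an orthogonal approach should resist, and the isopropyl group on C8 should add to that resistance. Van der Waals attraction should trim the barrier again. On the overall change, the forecaster reasoned that trading pi bonds for sigma bonds would release energy, and it reasoned that the four-membered lactone would hand some of that back. Chlorine and the alkyl group should each stabilize the product slightly.

I need a number now. Unless something else is named, an energy here is an electronic energy at ωB97M-V/def2-TZVP on geometries from B3LYP-D3(BJ)/def2-SVP in the gas phase, and a barrier is counted from the separated molecules. The calculation finds a 13.5 kcal/mol barrier in electronic energy above the separated molecules at ωB97M-V/def2-TZVP//B3LYP-D3(BJ)/def2-SVP in the gas phase. The blind forecast of 19.0 kcal/mol for the barrier in electronic energy above the separated molecules at ωB97M-V/def2-TZVP//B3LYP-D3(BJ)/def2-SVP in the gas phase came out 5.5 kcal/mol too high.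

I take the kinds of energy one at a time. The first of them gives the step a 15.0 kcal/mol barrier in electronic energy with zero-point energy above the separated molecules at ωB97M-V/def2-TZVP//B3LYP-D3(BJ)/def2-SVP in the gas phase. The next one gives the step a 14.3 kcal/mol barrier in enthalpy above the separated molecules at ωB97M-V/def2-TZVP//B3LYP-D3(BJ)/def2-SVP in the gas phase. Then comes free energy. The saddle point now stands at a 27.9 kcal/mol barrier in free energy (harmonic, 1 atm) above the separated molecules at ωB97M-V/def2-TZVP//B3LYP-D3(BJ)/def2-SVP in the gas phase. The low modes are next. Their new treatment brings a 28.2 kcal/mol barrier in free energy (low modes after Grimme, 1 atm) above the separated molecules at ωB97M-V/def2-TZVP//B3LYP-D3(BJ)/def2-SVP in the gas phase.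

A standard state is the reference concentration at which a free energy is quoted, and for dissolved species that reference is a fixed molarity and not a gas pressure. Switching the reference gives a 26.0 kcal/mol barrier in free energy (harmonic, 1 M) above the separated molecules at ωB97M-V/def2-TZVP//B3LYP-D3(BJ)/def2-SVP in the gas phase. Keeping the new low-mode treatment as well gives a 26.3 kcal/mol barrier in free energy (low modes after Grimme, 1 M) above the separated molecules at ωB97M-V/def2-TZVP//B3LYP-D3(BJ)/def2-SVP in the gas phase.

Now the zero of the count. The two partners can form a complex. Here I find a 17.1 kcal/mol barrier in electronic energy above the complex of the two partners at ωB97M-V/def2-TZVP//B3LYP-D3(BJ)/def2-SVP in the gas phase. The same zero carries a 21.9 kcal/mol barrier in free energy (harmonic, 1 atm) above the complex of the two partners at ωB97M-V/def2-TZVP//B3LYP-D3(BJ)/def2-SVP in the gas phase. I take one more look at the gap between the two zeros. Counted from the complex of the two partners the barrier in electronic energy at B3LYP-D3(BJ)/def2-SVP in the gas phase is 5.6 kcal/mol higher than counted from the separated molecules. One caution: in a basis of this size each partner borrows the other's basis functions once the two are close, which lowers the complex and the transition state by a few kcal/mol against the separated molecules (basis-set superposition).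

Where does the step lead? Comparing the two sides, I get a reaction energy in electronic energy between the separate, relaxed molecules of the two sides at ωB97M-V/def2-TZVP//B3LYP-D3(BJ)/def2-SVP in the gas phase that comes to -37.8 kcal/mol. The blind forecast of -26.0 kcal/mol for the reaction energy in electronic energy between the separate, relaxed molecules of the two sides at ωB97M-V/def2-TZVP//B3LYP-D3(BJ)/def2-SVP in the gas phase came out 11.8 kcal/mol too high. The path itself has a reaction energy in electronic energy between the minima at the two ends of the path at ωB97M-V/def2-TZVP//B3LYP-D3(BJ)/def2-SVP in the gas phase that comes to -34.1 kcal/mol. Beside it stands a reaction energy in electronic energy between the minima at the two ends of the path at B3LYP-D3(BJ)/def2-SVP in the gas phase that comes to -32.5 kcal/mol.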